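Which bonds change in the step `C[C:2]([CH3:3])=[C:4](c1ccccn1)[CH:7]=[O:6]>>C[C:2](=[CH2:3])/[C:4](c1ccccn1)=[CH:7]\[OH:6]`, and what barrier does the calculation find for it? H3-O6 has to form and H3-C3 has to break. As drawn, from left to right, this step is a [1,5] sigmatropic shift of hydrogen from a methyl group, cis to the carbonyl group, to the oxygen of an enone or enal, giving a dienol. The reactant `C[C:2]([CH3:3])=[C:4]([CH:7]=[O:6])c1ccccn1` is an enal: C7 is the aldehyde carbon, O6 is its carbonyl oxygen, and C7 is bonded to C4, which is double-bonded to C2. C4 also bears a six-membered pyridine ring, joined through the ring carbon next to the nitrogen. C2 bears two methyl groups, and C3 is the carbon of the one that gives up H3. Between C3 and O6, the two ends of the shift, lie C2, C4 and C7, a chain of five atoms in all. Along this chain, C3-C2 rises to a double bond, C2-C4 drops to a single bond, C4-C7 rises to a double bond and C7-O6 drops to a single bond. The product `[CH2:3]=[C:2](C)/[C:4](=[CH:7]\[OH:6])c1ccccn1` is new in its terminal methylene group at C3 and in its hydroxyl group at O6, which is bonded to the enol carbon C7. Barriers from the reactant at its lowest located minimum, in electronic energy, in the gas phase, on geometries optimised at B3LYP-D3(BJ)/def2-SVP. This step's barrier is 23.7 kcal/mol at B3LYP-D3(BJ)/def2-SVP and 27.5 kcal/mol at ωB97M-V/def2-TZVP: it moves by +3.8 kcal/mol. Computed alike, 225 steps of its class show a median move of +2.9 kcal/mol; the middle eight tenths reach from +2.1 kcal/mol to +3.7 kcal/mol: this step lies over the upper end of that span. Take the barrier at B3LYP-D3(BJ)/def2-SVP of a next step computed alike and add the median of its class; the barrier at ωB97M-V/def2-TZVP should lie within 0.8 kcal/mol of that: for eight of ten or more of the counted steps the allowance was enough. This step's own barriers, 23.7 kcal/mol at B3LYP-D3(BJ)/def2-SVP and 27.5 kcal/mol at ωB97M-V/def2-TZVP, differ by 3.8 kcal/mol; the sum with the median is 26.6 kcal/mol, 0.9 kcal/mol the distance left: outside the allowance. This step is itself among the 225 steps counted.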